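I start with the drawing. One partner is `C=C/[CH:5]=[N+:7](/C)[O-:8]`. C5 carries a vinyl group, N7 carries a methyl group, and O8 stands on N7 as the oxygen end of the dipole. The other partner is `CO/[CH:1]=[CH:9]/C`. C1 carries a methoxy group and C9 carries a methyl group. The two alkene carbons are different, and the two dipole ends are different. C5 and O8 each need an alkene carbon, and I count two ways to pair them.

One pairing is `C=C/[CH:5]=[N+:7](/C)[O-:8].CO/[CH:1]=[CH:9]/C>>C=C[C@H:5]1[N:7](C)[O:8][C@@H:1](OC)[C@@H:9]1C`. C5-C9 forms and O8-C1 forms. The methyl-bearing carbon meets the carbon end of the dipole. C1 ends up bonded to O8 and to the methoxy oxygen, so one ring carbon holds two oxygens. The other pairing is `C=C/[CH:5]=[N+:7](/C)[O-:8].CO/[CH:1]=[CH:9]/C>>C=C[C@@H:5]1[N:7](C)[O:8][C@@H:9](C)[C@@H:1]1OC`. C5-C1 forms and O8-C9 forms. The methyl-bearing carbon meets the oxygen end. In each pairing two bonds form, C5-N7 drops to a single bond, C9-C1 drops to a single bond, and a ring of five atoms closes.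

The same bonds can still go by two names. Each pairing comes as endo and as exo, with the methyl group as the reference. That gives me four paths. I write down what is open. How far have the new bonds come at each transition state? How high is each barrier? What goes with the barrier across the four?

I need a measure for the bonds. By bond order is meant the Wiberg bond order in the IAO basis, by charge the IAO charge, at B3LYP-D3(BJ)/def2-SVP. I take the endo path with the methyl-bearing carbon at carbon. C5-C9 has made 44% of its change in bond order at the transition state of the endo methyl-bearing carbon at carbon path, and O8-C1 has made 34% of its change in bond order. Its exo partner comes next. C5-C9 has made 41% of its change in bond order at the transition state of the exo methyl-bearing carbon at carbon path, and O8-C1 has made 37% of its change in bond order.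

Now I turn to the endo path with the methyl-bearing carbon at oxygen. C5-C1 has made 43% of its change in bond order at the transition state of the endo methyl-bearing carbon at oxygen path, and O8-C9 has made 47% of its change in bond order. Its exo partner stands beside it. C5-C1 has made 42% of its change in bond order at the transition state of the exo methyl-bearing carbon at oxygen path, and O8-C9 has made 43% of its change in bond order. How do the two new bonds compare on these two paths? O8-C9 and C5-C1 are about equally far along at the transition state of the endo methyl-bearing carbon at oxygen path, and at the transition state of the exo methyl-bearing carbon at oxygen path, O8-C9 and C5-C1 are about equally far along.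

Now the energies. What follows is electronic energy at ωB97M-V/def2-TZVP on geometries from B3LYP-D3(BJ)/def2-SVP in the gas phase, with each barrier counted from the separated molecules, wherever nothing else is named. The calculation lines the four paths up, in rising order of the barrier in electronic energy above the separated molecules at ωB97M-V/def2-TZVP//B3LYP-D3(BJ)/def2-SVP in the gas phase: the endo methyl-bearing carbon at carbon path, 15.7 kcal/mol; the exo methyl-bearing carbon at carbon path, 17.0 kcal/mol; the exo methyl-bearing carbon at oxygen path, 18.4 kcal/mol; the endo methyl-bearing carbon at oxygen path, 24.7 kcal/mol. The series spans a range of 9.0 kcal/mol between the lowest and the highest value of the barrier in electronic energy above the separated molecules at ωB97M-V/def2-TZVP//B3LYP-D3(BJ)/def2-SVP in the gas phase in the series.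

I settle the verdict on the pair with the methyl-bearing carbon at carbon. The endo methyl-bearing carbon at carbon path is favoured over the exo methyl-bearing carbon at carbon path, of the paths computed. On that pair, the barrier in electronic energy above the separated molecules at ωB97M-V/def2-TZVP//B3LYP-D3(BJ)/def2-SVP in the gas phase of the exo methyl-bearing carbon at carbon path lies 1.3 kcal/mol above that of the endo methyl-bearing carbon at carbon path. I set one path from the other pairing against the same reference: the barrier in electronic energy above the separated molecules at ωB97M-V/def2-TZVP//B3LYP-D3(BJ)/def2-SVP in the gas phase of the exo methyl-bearing carbon at oxygen path lies 2.7 kcal/mol above that of the endo methyl-bearing carbon at carbon path.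

Where on the path does each transition state stand? The transition state of the endo methyl-bearing carbon at carbon path is early, and the transition state of the exo methyl-bearing carbon at carbon path is early. The transition state of the endo methyl-bearing carbon at oxygen path is central, and the transition state of the exo methyl-bearing carbon at oxygen path is central.

I look at the dipole ends at the transition states, C5 to begin with. In the calculation, in rising order of the charge on C5 at the transition state: the endo methyl-bearing carbon at oxygen path, -0.06 e, and the exo methyl-bearing carbon at oxygen path, -0.06 e, about the same; the endo methyl-bearing carbon at carbon path, -0.03 e, and the exo methyl-bearing carbon at carbon path, -0.03 e, about the same. Does the charge on C5 go along with the barrier here?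

Among the four paths, in every pair that differs in both, the lower barrier in electronic energy above the separated molecules at ωB97M-V/def2-TZVP//B3LYP-D3(BJ)/def2-SVP in the gas phase goes with the less negative charge on C5 at the transition state; in two further pairs the barrier differs though that charge does not.

The charge on O8 is the next thing I look at. In the computed structures, in rising order of the charge on O8 at the transition state: the endo methyl-bearing carbon at carbon path, -0.48 e, and the exo methyl-bearing carbon at carbon path, -0.47 e, about the same; the exo methyl-bearing carbon at oxygen path, -0.42 e, and the endo methyl-bearing carbon at oxygen path, -0.41 e, about the same. Does the charge on O8 go along with the barrier here?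

Among the four paths, in every pair that differs in both, the lower barrier in electronic energy above the separated molecules at ωB97M-V/def2-TZVP//B3LYP-D3(BJ)/def2-SVP in the gas phase goes with the more negative charge on O8 at the transition state; in two further pairs the barrier differs though that charge does not.

Now the reaction energies. From the optimised structures, in rising order of the reaction energy in electronic energy between the separate, relaxed molecules of the two sides at ωB97M-V/def2-TZVP//B3LYP-D3(BJ)/def2-SVP in the gas phase: the endo methyl-bearing carbon at carbon path, -35.8 kcal/mol; the exo methyl-bearing carbon at carbon path, -34.5 kcal/mol; the exo methyl-bearing carbon at oxygen path, -27.3 kcal/mol; the endo methyl-bearing carbon at oxygen path, -26.2 kcal/mol. Does the reaction energy go along with the barrier here?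

Among the four paths, the reaction energy between the separate, relaxed molecules of the two sides rises with the barrier in electronic energy above the separated molecules at ωB97M-V/def2-TZVP//B3LYP-D3(BJ)/def2-SVP in the gas phase.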